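For the reaction `F[C:9]1=[CH:4][CH2:11][CH2:12][CH:6]=[CH:5]1.[CH2:7]=[CH2:8]>>F[c:9]1[cH:4][cH:11][cH:12][cH:6][cH:5]1.[CH3:7][CH3:8]`, which bonds are made and broken, and how high is the barrier of the step?

H11-C7 and H12-C8 have to be made, and H11-C11 and C12-H12 have to be broken. As drawn, from left to right, this step is a transfer of two hydrogens from a dihydroarene to an alkene, drawn as one step.

The dihydroarene is `F[C:9]1=[CH:4][CH2:11][CH2:12][CH:6]=[CH:5]1`, a six-membered carbon ring with fluorine on C9. Its ring runs through C9, C4, C11, C12, C6 and C5 and back to C9. C9-C4 and C6-C5 are its two double bonds, joined through the single bond C5-C9. The two remaining ring carbons, C11 and C12, are neighbouring methylene carbons. Each of them bears two hydrogens, and one of each pair reacts: H11 on C11 and H12 on C12. The alkene is `[CH2:7]=[CH2:8]`, ethene, with a methylene group at C7 and another at C8 and no substituent on either carbon. Each hydrogen goes to its own alkene carbon: H11 to C7 and H12 to C8. The fluorine stays on C9, and C9 bears no reacting hydrogen. In the ring, C11-C12 gains double-bond character, as do C11-C4, C12-C6 and C5-C9, while the bond order of C9-C4 and of C6-C5 goes down. C7-C8 drops to a single bond. New on the product side are `F[c:9]1[cH:4][cH:11][cH:12][cH:6][cH:5]1`, fluorobenzene, whose benzene ring leaves C11 and C12 with one hydrogen each, and `[CH3:7][CH3:8]`, ethane, with the former H11 on C7 and the former H12 on C8.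

Gas phase, electronic energies, barriers from the separated molecules; the geometries come from B3LYP-D3(BJ)/def2-SVP. This step's barrier is 32.6 kcal/mol at M06-2X/def2-TZVP and 34.3 kcal/mol at ωB97M-V/def2-TZVP: it moves by +1.7 kcal/mol. For that change the class's median is +1.3 kcal/mol over 33 steps computed alike; eight of ten lie between +0.9 kcal/mol and +1.7 kcal/mol; this step lies at the upper edge of that span. In eight of ten or more of these steps the class's median, added to the barrier at M06-2X/def2-TZVP, gave the barrier at ωB97M-V/def2-TZVP to within 0.4 kcal/mol: on a next step of the class computed alike allow for that much. For this step too the sum came within the allowance: 33.9 kcal/mol, 0.4 kcal/mol from its barrier at ωB97M-V/def2-TZVP; taken as it is, the barrier at M06-2X/def2-TZVP misses that at ωB97M-V/def2-TZVP by 1.7 kcal/mol; this step is one of the 33 steps counted.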